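What the forecaster could see: the structures, the bonds that change, the level, the medium and the question asked. What it could not see: any number from the calculation. The step as drawn is `CC[CH:8]=[N+:1]=[N-:2].CC(C)[C:9]#[C:5]C>>CC[C@H:8]1[N:1]=[N:2][C:9](C(C)C)=[C:5]1C`. The step drawn here, read from left to right, is a 1,3-dipolar cycloaddition of a diazo compound to an alkyne. Partner A is `CC[CH:8]=[N+:1]=[N-:2]`, which bears N1, N2 and C8, and partner B is `C[C:5]#[C:9]C(C)C`, which bears C5 and C9. Reading the drawing first: C8 carries an ethyl group and a hydrogen, C5 carries a methyl group and C9 carries an isopropyl group. Two bonds form, C8-C5 and N2-C9. The product ring is five-membered and holds C8, N1, N2, C9 and C5.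

Now the forecast, as reasoning from those structures alone. The forecaster reasoned that C8 was the nucleophilic end of the dipole. Its contact with C5 should be the shorter of the two forming bonds. The forecaster thought N2 would trail as the less nucleophilic end. The isopropyl group on C9 should stretch the N2-C9 contact further. For the barrier, the forecaster argued that the methyl and isopropyl groups would make the alkyne a weaker partner than a bare alkyne. The ethyl group on C8 should help a little. The forecaster expected a barrier somewhat above that of a plain diazo compound with a simple alkyne. The forecaster judged the step strongly exothermic, and it concluded that the transition state should come early with both forming bonds still long.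

Now the calculation. The path runs in one stage, and the saddle point has a single imaginary frequency of 426i cm-1. Start at C5, the carbon with the methyl group. The optimised structure has C8-C5 measuring 2.29 Å at the transition state. The forecast of 2.20 Å for C8-C5 turned out 0.09 Å too short, which counts as a hit. Then comes N2 and the carbon with the isopropyl group. The same structure has N2-C9 measuring 2.33 Å. The forecast of 2.52 Å for N2-C9 turned out 0.19 Å too long. For scale, the finished ring has C8-C5 measuring 1.50 Å at the product end of the path and N2-C9 measuring 1.44 Å.

Next question: how much bond is there at the saddle point? Bond orders are Wiberg bond orders in the IAO basis and charges are IAO charges, at B3LYP-D3(BJ)/def2-SVP. The two new contacts carry a C8-C5 bond order of 0.28 at the transition state and an N2-C9 bond order of 0.24. Among the bonds already present, the computed structure has a C8-N1 bond order of 1.31, a C5-C9 bond order of 2.51 and an N1-N2 bond order of 2.27. Put as progress, C8-C5 has made 28% of its change in bond order, and N2-C9 has made 22% of its change in bond order. The two forming bonds have made 25% of their change in bond order on average. As for where the saddle point sits along the path, the blind forecast that the transition state would be early holds: this is an early transition state.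

Then the frontier orbitals of the two partners. The gap from the HOMO of partner B to the LUMO of partner A at B3LYP-D3(BJ)/def2-SVP, 5.5 eV, is smaller than the gap from the HOMO of partner A to the LUMO of partner B at B3LYP-D3(BJ)/def2-SVP, 6.9 eV. On charge, partner A has given up 0.08 e of charge at the transition state, and partner B has taken up 0.08 e of charge at the transition state.

Now the energy of getting there. Here the level is ωB97M-V/def2-TZVP//B3LYP-D3(BJ)/def2-SVP in the gas phase, energies are told in electronic energy and a barrier is measured from the separated molecules, save where something else is named. The first item is the cost of bending each partner into its saddle-point shape. The electronic distortion energy of partner A at B3LYP-D3(BJ)/def2-SVP in the gas phase, 16.3 kcal/mol, is larger than that of partner B, 11.2 kcal/mol. Against that cost stands an electronic interaction energy of -13.9 kcal/mol between the two distorted partners at the transition state at B3LYP-D3(BJ)/def2-SVP in the gas phase. The 16.3 kcal/mol of electronic energy to distort partner A, the 11.2 kcal/mol of electronic energy to distort partner B and the electronic interaction energy of -13.9 kcal/mol between them add up to the barrier of 13.6 kcal/mol in electronic energy above the separated molecules at B3LYP-D3(BJ)/def2-SVP in the gas phase. For the step from end to end, the calculation has a reaction energy of -59.2 kcal/mol at ωB97M-V/def2-TZVP//B3LYP-D3(BJ)/def2-SVP in the gas phase, in electronic energy, between the separate, relaxed molecules of the two sides. The climb itself comes out as a 16.9 kcal/mol barrier at ωB97M-V/def2-TZVP//B3LYP-D3(BJ)/def2-SVP in the gas phase, in electronic energy, above the separated molecules. The blind forecast of 18.0 kcal/mol for the barrier in electronic energy above the separated molecules at ωB97M-V/def2-TZVP//B3LYP-D3(BJ)/def2-SVP in the gas phase turned out 1.1 kcal/mol too high, which counts as a hit.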